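Start with the drawing: `CC(C)(C)[C:6](=O)[O:5]/[CH:3]=[CH:9]\[CH:4]=[N:1]\C>>CC(C)(C)[C:6](=O)[N:1](C)/[CH:4]=[CH:9]\[CH:3]=[O:5]`. On the left, O5 carries an acyl group: C6 is a carbonyl carbon with a tert-butyl group on it. O5 sits on C3, and C3 is double-bonded to C9. One carbon further along, C4 is double-bonded to N1, and N1 bears a methyl group. On the right, the same acyl group sits on N1, and C3 has become an aldehyde carbon. So N1-C6 forms and O5-C6 breaks. Along the chain, C3-O5 rises to a double bond and C4-C9 rises to a double bond, while N1-C4 drops to a single bond and C9-C3 drops to a single bond. The step drawn here, read from left to right, is a 1,5-shift of an acyl group from oxygen to nitrogen.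

From the structures alone one would expect a step that runs downhill. The forecaster argued that an amide carbon-nitrogen bond would be stronger than an ester carbon-oxygen bond. It reasoned that the aldehyde carbon-oxygen double bond would also be stronger than the bond it replaces. The climb should not be low either. The forecaster judged that the imine nitrogen would be only weakly nucleophilic. It reasoned that the tert-butyl group would shield C6. The transition state was expected to need partial tetrahedral character at C6 with charge separation.

In the calculation, energies are given in electronic energy at ωB97M-V/def2-TZVP//B3LYP-D3(BJ)/def2-SVP in the gas phase, unless something else is named, and a barrier is counted from the reactant at its lowest located minimum. The calculation gives a barrier of 14.5 kcal/mol in electronic energy above the reactant at its lowest located minimum at ωB97M-V/def2-TZVP//B3LYP-D3(BJ)/def2-SVP in the gas phase. The blind forecast of 27.0 kcal/mol for the barrier in electronic energy above the reactant at its lowest located minimum at ωB97M-V/def2-TZVP//B3LYP-D3(BJ)/def2-SVP in the gas phase lies 12.5 kcal/mol over the calculated value.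

Now for the other kinds of energy. Zero-point energy comes in next, as a barrier of 14.4 kcal/mol in electronic energy with zero-point energy above the reactant at its lowest located minimum at ωB97M-V/def2-TZVP//B3LYP-D3(BJ)/def2-SVP in the gas phase. Enthalpy follows with a barrier of 13.6 kcal/mol in enthalpy above the reactant at its lowest located minimum at ωB97M-V/def2-TZVP//B3LYP-D3(BJ)/def2-SVP in the gas phase. The free energy of activation is the gap in free energy between the saddle point and the starting minimum, the quantity that goes into a rate. The harmonic treatment gives a barrier of 16.8 kcal/mol in free energy (harmonic, 1 atm) above the reactant at its lowest located minimum at ωB97M-V/def2-TZVP//B3LYP-D3(BJ)/def2-SVP in the gas phase. Going from electronic energy to free energy (harmonic, 1 atm) at B3LYP-D3(BJ)/def2-SVP in the gas phase raises the barrier, counted from the reactant at its lowest located minimum, by 2.3 kcal/mol. Treating the low modes after Grimme gives a barrier of 16.0 kcal/mol in free energy (low modes after Grimme, 1 atm) above the reactant at its lowest located minimum at ωB97M-V/def2-TZVP//B3LYP-D3(BJ)/def2-SVP in the gas phase. Going from electronic energy to free energy (low modes after Grimme, 1 atm) at B3LYP-D3(BJ)/def2-SVP in the gas phase raises the barrier, counted from the reactant at its lowest located minimum, by 1.5 kcal/mol. The standard state comes last, with a barrier of 16.8 kcal/mol in free energy (harmonic, 1 M) above the reactant at its lowest located minimum at ωB97M-V/def2-TZVP//B3LYP-D3(BJ)/def2-SVP in the gas phase and a barrier of 16.0 kcal/mol in free energy (low modes after Grimme, 1 M) above the reactant at its lowest located minimum at ωB97M-V/def2-TZVP//B3LYP-D3(BJ)/def2-SVP in the gas phase.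

From where is the count made? The reactant has its lowest minimum, and the path starts from a minimum at its reactant end. The second starting point brings a barrier of 12.5 kcal/mol in electronic energy above the minimum at the reactant end of the path at ωB97M-V/def2-TZVP//B3LYP-D3(BJ)/def2-SVP in the gas phase.

Where does the step lead? The step ends on a -0.7 kcal/mol reaction energy in electronic energy between the minima at the two ends of the path at ωB97M-V/def2-TZVP//B3LYP-D3(BJ)/def2-SVP in the gas phase. The calculation also holds a -2.9 kcal/mol reaction energy in electronic energy between the minima at the two ends of the path at B3LYP-D3(BJ)/def2-SVP in the gas phase. The two sides show a -1.3 kcal/mol reaction energy in electronic energy between the separate, relaxed molecules of the two sides at ωB97M-V/def2-TZVP//B3LYP-D3(BJ)/def2-SVP in the gas phase. The blind forecast of -12.0 kcal/mol for the reaction energy in electronic energy between the separate, relaxed molecules of the two sides at ωB97M-V/def2-TZVP//B3LYP-D3(BJ)/def2-SVP in the gas phase lies 10.7 kcal/mol under the calculated value.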